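The question is which bonds change between the labelled atoms in `O=[c:5]1[o:4][c:9](-c2cccc(Oc3ccccc3)c2)[n:8][s:1]1>>O=[C:5]=[O:4].c1ccc(Oc2cccc([C:9]#[N+:8][S-:1])c2)cc1`, and what barrier the step has. In `O=[c:5]1[o:4][c:9](-c2cccc(Oc3ccccc3)c2)[n:8][s:1]1`, C9 carries a phenyl ring, and that ring bears a phenoxy group at its meta position; C5 carries an exocyclic carbonyl oxygen, which has no atom label. The step drawn here, read from left to right, is a loss of carbon dioxide from a 1,3,4-oxathiazol-2-one to a nitrile sulfide. The reactant is a five-membered ring of two carbons, one oxygen, one nitrogen and one sulfur. Going round it, S1 is bonded to C5, C5 to O4, O4 to C9, C9 to N8, and N8 back to S1. C5 is a carbonyl carbon flanked by sulfur and oxygen. C9 is bonded to N8, O4 and the aryl group, and it has no hydrogen. Written with localised bonds, the ring holds one double bond, C9-N8. S1 and N8 carry no substituent beyond their ring neighbours. Two bonds break: C9-O4 and S1-C5. This cuts the ring into two fragments: one holds C5, O4 and the carbonyl oxygen, the other holds C9, N8 and S1 with the aryl group. No bond forms between atoms not already joined, and the nitrogen-sulfur bond stays in place. C5-O4 rises to a double bond, which gives `O=[C:5]=[O:4]`, carbon dioxide, with C5 doubly bonded to both oxygens. C9-N8 rises to a triple bond in `[S-:1][N+:8]#[C:9]c1cccc(Oc2ccccc2)c1`: N8 carries a formal positive charge, and S1, bonded to N8 alone, is the end atom with a formal negative charge. On geometries from B3LYP-D3(BJ)/def2-SVP throughout: electronic energies in the gas phase, with barriers from the reactant at its lowest located minimum. Between B3LYP-D3(BJ)/def2-SVP and ωB97M-V/def2-TZVP this step's barrier moves by +7.6 kcal/mol: from 33.5 kcal/mol to 41.1 kcal/mol. The 97 steps of its class computed alike show +7.5 kcal/mol in the median for that change, eight of ten between +6.5 kcal/mol and +8.0 kcal/mol: this step lies inside that span. Add the class's median to a barrier at B3LYP-D3(BJ)/def2-SVP: in eight of ten or more of these steps the sum lay within 1.0 kcal/mol of the barrier at ωB97M-V/def2-TZVP; on a next step of the class allow for as much. Held against this step: the sum, 41.0 kcal/mol, lies 0.1 kcal/mol from the barrier at ωB97M-V/def2-TZVP, 41.1 kcal/mol: inside the allowance.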